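`COC(=O)[C:7]1=[C:4](c2ccco2)[CH2:2][S:9](=O)(=O)[CH2:8]1`

Start with the ring carbons of the reactant: a methyl ester sits on C7, a furan ring sits on C4, joined through the carbon next to its oxygen, and C4 and C7 are the two ends of the ring double bond, as drawn in `COC(=O)[C:7]1=[C:4](c2ccco2)[CH2:2][S:9](=O)(=O)[CH2:8]1>>COC(=O)[C:7]([C:4](c1ccco1)=[CH2:2])=[CH2:8].O=[S:9]=O`.

As drawn, from left to right, this step is a cheletropic loss of sulfur dioxide from a 3-sulfolene to a diene.

The five-membered ring of the reactant holds C2, C4, C7, C8 and S9. C2 and C8 are methylene carbons, each with two hydrogens, and each is bonded to S9. S9 also carries two oxygens, each drawn with a double bond. C2 stands next to C4, the carbon with the furan ring, and C8 stands next to C7, the carbon with the ester. The product side has two molecules. One is sulfur dioxide, made up of S9 and its two oxygens. The other is an open chain of four carbons running C2, C4, C7, C8, with a methylene end at each terminus. Two bonds break, C2-S9 and C8-S9. C2-C4 rises to a double bond. C7-C8 rises to a double bond. C4-C7 drops to a single bond, and C4 and C7 are the inner carbons of the diene.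

The zero of every barrier is the reactant at its lowest located minimum; a solvent model enters by single points alone, on the geometries optimised in the gas phase; all barriers rest on electronic energies from B3LYP-D3(BJ)/def2-SVP. From the gas phase to a conductor-like polarizable continuum model of toluene this step's barrier goes from 25.5 kcal/mol to 25.0 kcal/mol; the shift with the change of medium is -0.5 kcal/mol. Among the steps counted for the class, 494 in all, the shift of the barrier has +0.7 kcal/mol as its median and +0.1 kcal/mol to +1.2 kcal/mol as the span of eight in ten; this step is one of the counted; it lies below that span. Where a further step of this class comes in, its barrier in the gas phase plus 0.7 kcal/mol stands for the one in the conductor-like model of toluene; the margin on that is 0.6 kcal/mol (so far does the span reach from its median); the margin is on the shift alone, not on how true the continuum model is; with 0.6 kcal/mol of margin on 0.7 kcal/mol, eight cases of ten share the sign of the shift, while its size runs from +0.1 kcal/mol to +1.2 kcal/mol. This step's barrier by the rule is 25.5 kcal/mol plus 0.7 kcal/mol, which is 26.2 kcal/mol, and the calculation in the conductor-like model of toluene has 25.0 kcal/mol; the two lie 1.2 kcal/mol apart, outside the margin; with nothing added the gap would be 0.5 kcal/mol: on this step the rule does worse than leaving the barrier as it is. On the same geometries the more reliable ωB97M-V/def2-TZVP gives this step a gas-phase barrier of 37.5 kcal/mol.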